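`CC(=O)[N-:7]/[N+:1](C)=[N:5]/C.c1cc([C:4]#[CH:3])co1`

Two bonds have to be made, N5-C3 and N7-C4, and the labels on this reaction show where they lie: `CC(=O)[N-:7]/[N+:1](C)=[N:5]/C.c1cc([C:4]#[CH:3])co1>>CC(=O)[N:7]1[N:1](C)[N:5](C)[CH:3]=[C:4]1c1ccoc1`. The step drawn here, read from left to right, is a 1,3-dipolar cycloaddition of an azimine to an alkyne. The azimine is a chain of three nitrogens. N7 at one end carries the formal negative charge and an acetyl group, N1 in the middle carries the formal positive charge and a methyl group, and N5 at the other end carries a methyl group and is double-bonded to N1. The alkyne has its triple bond between C3 and C4. C3 bears one hydrogen, and C4 bears a furan ring, attached at a ring carbon that is not bonded to the ring oxygen. N5 joins the hydrogen-bearing carbon C3, and N7 joins the furan-bearing carbon C4. No bond is broken outright: N5-N1 drops to a single bond, and C3-C4, drawn triple in the alkyne, is drawn double in the product. The product is a neutral ring of five atoms, N7, N1, N5, C3 and C4, with no formal charges left. The double bond between C3 and C4 is the only one in that ring, and N5 ends with three single bonds, to N1, C3 and its methyl group. Every barrier is taken from the separated molecules; no structure was relaxed in a solvent model: each such model acts on the gas-phase geometries as they are; all barriers rest on electronic energies from B3LYP-D3(BJ)/def2-SVP. In the gas phase this step's barrier is 7.6 kcal/mol; in a conductor-like polarizable continuum model of toluene it is 9.6 kcal/mol: a change of +2.0 kcal/mol. Taking the 406 counted steps of the class together, the shifts centre on a median of +2.0 kcal/mol, with eight of ten inside +0.8 kcal/mol to +3.3 kcal/mol; this step is one of the counted; it lies within that span. For a further step that belongs to this class, to get the barrier in the conductor-like model of toluene, add 2.0 kcal/mol to the one in the gas phase; the margin on that is 1.3 kcal/mol, the farthest that the span runs from its median; the margin tells how well the one medium's barrier can stand in for the other's, nothing on the continuum model's accuracy; at 1.3 kcal/mol the margin is over half of the median's 2.0 kcal/mol: the rule says which way the barrier shifts rather than how far. Put to this step, the rule gives 7.6 kcal/mol plus 2.0 kcal/mol, or 9.6 kcal/mol: to the tenth the barrier computed in the conductor-like model of toluene; had nothing been added, 2.0 kcal/mol would lie between the two. On the same geometries the more reliable ωB97M-V/def2-TZVP gives this step a gas-phase barrier of 15.7 kcal/mol.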